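`CC(=O)/[CH:5]=[N+:7](/C)[O-:1].C=CC[CH:3]=[CH2:4]`

Start with the ring of five reacting atoms: O1, N7, C5, C3 and C4. You can see where they sit in the reaction as drawn: `CC(=O)/[CH:5]=[N+:7](/C)[O-:1].C=CC[CH:3]=[CH2:4]>>C=CC[C@@H:3]1[C@@H:5](C(C)=O)[N:7](C)[O:1][CH2:4]1`. The step drawn here, read from left to right, is a 1,3-dipolar cycloaddition of a nitrone to an alkene.

Go through the left side with me. In `CC(=O)/[CH:5]=[N+:7](/C)[O-:1]`, C5 is doubly bonded to N7 and carries a hydrogen and a carbonyl group, and that carbonyl group also bears a methyl group. N7 bears a second methyl group and the formal plus charge; O1, bonded to N7, bears the formal minus charge. In `C=CC[CH:3]=[CH2:4]`, C3 and C4 share a double bond. C3 carries the allyl group, and C4 is a methylene end. Now the right side, `C=CC[C@@H:3]1[C@@H:5](C(C)=O)[N:7](C)[O:1][CH2:4]1`. What has to happen between the two? C5-C3 forms and O1-C4 forms, so two new bonds join the partners and a ring of five atoms closes in the drawn product. C5-N7 drops to a single bond, and C3-C4 drops to a single bond. The double bond inside the allyl group is drawn alike on both sides. The path you are about to follow is endo, and s-trans at the carbonyl group on C5.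

Fix your conventions now. Here the level is B3LYP-D3(BJ)/def2-SVP in the gas phase, energies are told in electronic energy and a barrier is measured from the complex of the two partners, save where something else is named. By bond order is meant the Wiberg bond order in the IAO basis, by charge the IAO charge.

Walk along the path with your eye on C5 and C3, and on O1 and C4. 3% of the way along the stretch of the path in which the bonds change, the electronic energy at B3LYP-D3(BJ)/def2-SVP in the gas phase lies 5.7 kcal/mol above the complex of the two partners; C5-C3 measures 2.75 Å (bond order 0.05), O1-C4 measures 2.52 Å (0.07).

Where does the transition state lie? The transition state comes at 52% of the stretch of the path in which the bonds change. The climb to that point comes out as a 17.5 kcal/mol barrier at B3LYP-D3(BJ)/def2-SVP in the gas phase, in electronic energy, above the complex of the two partners. Beside it stands a 19.7 kcal/mol barrier at ωB97M-V/def2-TZVP//B3LYP-D3(BJ)/def2-SVP in the gas phase, in electronic energy, above the complex of the two partners.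

Now, you have two new bonds to watch. Do they change together or one after the other? Along the path O1-C4 and C5-C3 change together. Along the path the bonds change in one stage.

How far have the two forming bonds come at the transition state? At the transition state the two forming bonds stand, on average, at 42% of their change in bond order; under 40% counts as early and over 60% as late, so it is central; the per cent of the stretch measures something else, the place on the way. And which of the two has come further? O1-C4 and C5-C3 are about equally far along at the transition state.

Now read C5-C3 and O1-C4 at the saddle point itself. 52% of the way along the stretch of the path in which the bonds change, the electronic energy at B3LYP-D3(BJ)/def2-SVP in the gas phase lies 17.5 kcal/mol above the complex of the two partners; C5-C3 measures 2.17 Å (bond order 0.40), O1-C4 measures 2.03 Å (0.41). From the point at 52% of that stretch the energy has 37.2 kcal/mol yet to fall to the minimum at the product end of the path. The step as drawn has a reaction energy of -19.7 kcal/mol at B3LYP-D3(BJ)/def2-SVP in the gas phase, in electronic energy, between the minima at the two ends of the path.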